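Let me look at what is drawn. I start with `CC(C)/[CH:7]=[S+:3]/[O-:9]`. C7 carries an isopropyl group and is doubly bonded to S3. S3 carries O9, with a formal positive charge on S3 and a formal negative charge on O9. Then `CC(C)O[CH:1]=[CH2:2]`. C1 carries the isopropoxy oxygen and is doubly bonded to C2. C2 is a methylene end.

I take C7 and O9 as the two ends of a three-atom chain, and C1 and C2 as the two atoms it adds across. One version of the reaction is `CC(C)/[CH:7]=[S+:3]/[O-:9].CC(C)O[CH:1]=[CH2:2]>>CC(C)O[C@H:1]1[O:9][S:3][C@@H:7](C(C)C)[CH2:2]1`. The reacting atoms form a ring of five atoms. Now the fork. C7 can bond to C2 while O9 bonds to C1. That puts the substituted carbon at oxygen. Or C7 can bond to C1 while O9 bonds to C2. That puts the substituted carbon at carbon. Each pairing comes in an endo and an exo version. Four paths, then. The endo substituted carbon at oxygen path ends in `CC(C)O[C@@H:1]1[CH2:2][C@H:7](C(C)C)[S:3][O:9]1`. The exo substituted carbon at carbon path ends in `CC(C)O[C@@H:1]1[CH2:2][O:9][S:3][C@H:7]1C(C)C`. The exo substituted carbon at oxygen path ends in `CC(C)O[C@@H:1]1[CH2:2][C@@H:7](C(C)C)[S:3][O:9]1`. The endo substituted carbon at carbon path ends in `CC(C)O[C@@H:1]1[CH2:2][O:9][S:3][C@@H:7]1C(C)C`. On every path, C7-S3 drops to a single bond and C1-C2 drops to a single bond.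

The forecaster reasoned that the isopropoxy group would make C2 the electron-rich end of the alkene. It reasoned that the largest lobe of the lowest empty orbital of the dipole would sit on C7. The forecaster expected that the best orbital match would put C7 on C2 and O9 on C1. It thought that two oxygens on C1 would stabilise the transition state as the partial bonds formed. The forecaster argued that the reverse pairing would fight both the polarity of the alkene and the orbital coefficients. The forecaster expected that both paths at carbon would lie above both paths at oxygen. It judged that the exo approach would keep the alkoxy group away from the dipole and its substituent. The forecaster expected that the two paths at oxygen would stay close, with the exo path below the endo path. It reasoned that the endo path at carbon would set the isopropyl group and the isopropoxy group side by side at the forming bond. The forecaster expected that this path would have the tallest barrier of the four.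

Energies are given in electronic energy at ωB97M-V/def2-TZVP//B3LYP-D3(BJ)/def2-SVP in the gas phase, unless something else is named, and a barrier is counted from the separated molecules. The four barriers next. The blind forecast that the barriers would rise in the order the exo substituted carbon at oxygen path, the endo substituted carbon at oxygen path, the exo substituted carbon at carbon path and the endo substituted carbon at carbon path does not hold: in rising order of the barrier in electronic energy above the separated molecules at ωB97M-V/def2-TZVP//B3LYP-D3(BJ)/def2-SVP in the gas phase: the endo substituted carbon at oxygen path, 12.7 kcal/mol; the exo substituted carbon at oxygen path, 14.1 kcal/mol; the exo substituted carbon at carbon path, 26.3 kcal/mol, and the endo substituted carbon at carbon path, 26.4 kcal/mol, about the same.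

I go to the saddle points now, one at a time. Bond orders are Wiberg bond orders in the IAO basis, at B3LYP-D3(BJ)/def2-SVP. I start from lengths of 2.12 Å for C7-C2 and 2.48 Å for O9-C1 at the transition state of the endo substituted carbon at oxygen path. C7-C2 has made 43% of its change in bond order, and O9-C1 has made 19% of its change in bond order. At the transition state of the endo substituted carbon at oxygen path, O9-C1 is less advanced than C7-C2. I move on to lengths of 2.15 Å for C7-C2 and 2.46 Å for O9-C1 at the transition state of the exo substituted carbon at oxygen path. C7-C2 has made 40% of its change in bond order, and O9-C1 has made 19% of its change in bond order. At the transition state of the exo substituted carbon at oxygen path, C7-C2 is further along than O9-C1.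

Now the other pairing, where the bonds are new ones. I note lengths of 2.19 Å for C7-C1 and 2.08 Å for O9-C2 at the transition state of the exo substituted carbon at carbon path. C7-C1 has made 41% of its change in bond order, and O9-C2 has made 39% of its change in bond order. Its partner has lengths of 2.15 Å for C7-C1 and 2.10 Å for O9-C2 at the transition state of the endo substituted carbon at carbon path. C7-C1 has made 42% of its change in bond order, and O9-C2 has made 37% of its change in bond order. One question on position along the path remains. The transition state is early in all four paths.

Back to the two paths at oxygen. The endo substituted carbon at oxygen path is favoured over the exo substituted carbon at oxygen path, of the paths computed, and the barrier in electronic energy above the separated molecules at ωB97M-V/def2-TZVP//B3LYP-D3(BJ)/def2-SVP in the gas phase of the exo substituted carbon at oxygen path lies 1.4 kcal/mol above that of the endo substituted carbon at oxygen path. Then I look across the fork. The barrier in electronic energy above the separated molecules at ωB97M-V/def2-TZVP//B3LYP-D3(BJ)/def2-SVP in the gas phase of the exo substituted carbon at carbon path lies 13.6 kcal/mol above that of the endo substituted carbon at oxygen path. The barrier in electronic energy above the separated molecules at ωB97M-V/def2-TZVP//B3LYP-D3(BJ)/def2-SVP in the gas phase of the endo substituted carbon at carbon path lies 13.7 kcal/mol above that of the endo substituted carbon at oxygen path.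

I also want the barriers at the level of the geometry. There I have a 1.3 kcal/mol barrier in electronic energy above the separated molecules at B3LYP-D3(BJ)/def2-SVP in the gas phase on the endo substituted carbon at oxygen path. Beside it stands a 2.7 kcal/mol barrier in electronic energy above the separated molecules at B3LYP-D3(BJ)/def2-SVP in the gas phase on the exo substituted carbon at oxygen path. Then comes a 13.4 kcal/mol barrier in electronic energy above the separated molecules at B3LYP-D3(BJ)/def2-SVP in the gas phase on the exo substituted carbon at carbon path. And then a 13.2 kcal/mol barrier in electronic energy above the separated molecules at B3LYP-D3(BJ)/def2-SVP in the gas phase on the endo substituted carbon at carbon path.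

Now the products. In rising order of the reaction energy in electronic energy between the separate, relaxed molecules of the two sides at ωB97M-V/def2-TZVP//B3LYP-D3(BJ)/def2-SVP in the gas phase: the exo substituted carbon at oxygen path, -41.4 kcal/mol, and the endo substituted carbon at oxygen path, -40.7 kcal/mol, about the same; the exo substituted carbon at carbon path, -31.1 kcal/mol; the endo substituted carbon at carbon path, -30.0 kcal/mol. Does the reaction energy go along with the barrier here? Among the four paths, in every pair that differs in both, the lower barrier in electronic energy above the separated molecules at ωB97M-V/def2-TZVP//B3LYP-D3(BJ)/def2-SVP in the gas phase goes with the lower reaction energy between the separate, relaxed molecules of the two sides; in one further pair the barrier differs though the reaction energy does not.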